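Which groups sit on or next to the reacting atoms in `C[Si](C)(C)/[CH:7]=[CH:9]\[CH2:8][SiH3:2]>>C[Si](C)(C)[C@H:7]([CH:9]=[CH2:8])[SiH3:2]`? On the left, C7 carries a trimethylsilyl group and one hydrogen, and a double bond joins it to C9, which carries one hydrogen. A single bond joins C9 to the methylene carbon C8, and C8 bears Si2, a silicon with three hydrogens. The double bond is drawn cis: the trimethylsilyl group on C7 and the methylene carbon C8 on C9 stand on one side of it. Neither molecule holds a ring, and neither carries a formal charge.

The step drawn here, read from left to right, is a 1,3-silyl shift of an allylsilane.

Which atoms does the silicon leave and reach? The three carbons form the chain C7, C9, C8, with Si2 on one end of it as drawn on the left. The Si2-C8 bond breaks. The Si2-C7 bond forms, at the other end of the chain. Si2 keeps its three hydrogens, and no hydrogen changes its carbon.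

What becomes of the double bond? The C9-C7 bond drops to a single bond. The C8-C9 bond rises to a double bond.

What is new in the product? C7 is now a saturated carbon with four different groups: one hydrogen, the trimethylsilyl group, Si2 and a vinyl group, and it is drawn with a defined configuration. Two silicon atoms now share that one carbon. C8 is a terminal methylene end with two hydrogens, and the cis arrangement of the left side has gone with the old double bond.

The geometries come from B3LYP-D3(BJ)/def2-SVP; the barriers, electronic energies in the gas phase, count from the reactant at its lowest located minimum.

The barrier of this step: 44.2 kcal/mol at M06-2X/def2-TZVP; 45.6 kcal/mol at ωB97M-V/def2-TZVP; the move, +1.4 kcal/mol. Its class, 135 steps computed alike, has a median of +1.6 kcal/mol for that change, with eight of ten from +1.1 kcal/mol to +2.0 kcal/mol: this step lies inside that span. The barrier at M06-2X/def2-TZVP with the class's median added came within 0.5 kcal/mol of the barrier at ωB97M-V/def2-TZVP in eight of ten or more of these steps: allow for as much on a next step of the class. On this step itself 44.2 kcal/mol with the median added gives 45.8 kcal/mol, 0.2 kcal/mol from the 45.6 kcal/mol at ωB97M-V/def2-TZVP: within that allowance; taken as it is, the barrier at M06-2X/def2-TZVP misses that at ωB97M-V/def2-TZVP by 1.4 kcal/mol; this step is itself among the 135 steps counted.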